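`C/[N+:3]([O-:9])=[CH:8]/c1cccc(C(F)(F)F)c1.CS[C:5]#[CH:6]`

Let us start with the ring on the board: five atoms, C8, N3, O9, C5 and C6, in that order around the circle. Three of them, C8, N3 and O9, come from one molecule, and the other two, C5 and C6, come from its partner. Here is the step as drawn: `C/[N+:3]([O-:9])=[CH:8]/c1cccc(C(F)(F)F)c1.CS[C:5]#[CH:6]>>CS[C:5]1=[CH:6][C@H:8](c2cccc(C(F)(F)F)c2)[N:3](C)[O:9]1`.

As drawn, from left to right, this step is a 1,3-dipolar cycloaddition of a nitrone to an alkyne.

On the left, N3 carries a methyl group and a formal positive charge, O9 carries a formal negative charge, and C8 is doubly bonded to N3. C8 also holds one hydrogen and a benzene ring with a trifluoromethyl group at its meta position. In the second molecule, C5 and C6 are triply bonded; C5 holds a sulfur with its methyl group, and C6 holds a hydrogen.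

Two bonds form: C8-C6 and O9-C5. Reading the drawing, C8-N3 drops to a single bond, and C6-C5 goes from a triple bond to a double bond. On the right, the ring stands closed, with a neutral N3 bonded to its methyl group, to O9 and to C8. C5 holds both O9 and the sulfur, C6 keeps its hydrogen, and C8 is a stereocentre.

So the two drawings give us the change, and what stays open is the path between them. We want a height, a place on that path, and a measure of the forming bonds.

Some housekeeping for what comes next: the level is B3LYP-D3(BJ)/def2-SVP in the gas phase, the energies are given in electronic energy and a barrier is counted from the complex of the two partners, unless something else is named. In the same spirit, the charges are IAO charges and the bond orders are of Wiberg's kind, in the IAO basis.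

Now we walk the path from the left side of the arrow. Where does the transition state lie? 39% of the stretch of the path in which the bonds change lies before the transition state. We mark the pairs C8 with C6 and O9 with C5 on the ring: at 39% of the stretch of the path in which the bonds change, the electronic energy at B3LYP-D3(BJ)/def2-SVP in the gas phase is 15.8 kcal/mol above the complex of the two partners, with C8-C6 at 2.13 Å (bond order 0.37), O9-C5 at 2.15 Å (0.30).

How high is the barrier? The climb comes out as a barrier of 15.8 kcal/mol at B3LYP-D3(BJ)/def2-SVP in the gas phase, in electronic energy, above the complex of the two partners. Beside it we write a barrier of 18.3 kcal/mol at ωB97M-V/def2-TZVP//B3LYP-D3(BJ)/def2-SVP in the gas phase, in electronic energy, above the complex of the two partners.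

Is the transition state early or late? At the transition state the two forming bonds stand, on average, at 33% of their change in bond order; under 40% counts as early and over 60% as late, so it is early; the per cent of the stretch measures something else, the place on the way. The path runs in one stage.

We carry on toward the right side of the arrow and look again at C8-C6 and O9-C5: at 99% of the stretch of the path in which the bonds change, the electronic energy at B3LYP-D3(BJ)/def2-SVP in the gas phase is 25.9 kcal/mol below the complex of the two partners, with C8-C6 at 1.56 Å (bond order 0.95), O9-C5 at 1.45 Å (0.96).

The point at 99% of that stretch is not the path's end: its energy stands 11.3 kcal/mol above the minimum at the product end of the path. The calculation gives a reaction energy of -37.2 kcal/mol at B3LYP-D3(BJ)/def2-SVP in the gas phase, in electronic energy, between the minima at the two ends of the path.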